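Question: how high is the barrier of the step below, and what does that one word stand for? The reaction as drawn is `C1C(CCN(C1)C[c:6]1cc(cc(c([c:9]1[O-:4])=O)CN1CCC(CC1)C)CN1CCC(CC1)C)C.[CH3:7][Cl:8]>>C1C(C)CCN(Cc2c[c:6]([c:9]([O:4][CH3:7])c(c(CN3CCC(CC3)C)c2)=O)CN2CCC(CC2)C)C1.[Cl-:8]`. In the substrate, O4 carries the formal negative charge and is bonded to C9; the neighbours of C9 are C6 and the ring carbon with the carbonyl oxygen. C6 bears a methylene group joined to a ring nitrogen. The central ring of the substrate has seven atoms and carries three such arms. In the chloromethane, C7 carries three hydrogens and Cl8. The bond O4-C7 forms and C7-Cl8 breaks. As drawn, the step is a displacement of halide from an alkyl halide by an aryloxide.

How high does the saddle point of this step lie, in which kind of energy, and above which zero? For the answer, values are gas-phase electronic energy, measured from the isolated molecules, save where noted. The source of both geometries and energies is a neural network potential, OrbMol v2. The step faces a 13.9 kcal/mol barrier, in electronic energy, above the separated molecules. A single starting conformer lies behind the barrier.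

A further kind of energy is at hand: what does free energy make of that figure? The treatment of low modes after Grimme lets the entropy of each vibration lie between that of a harmonic oscillator and that of a free rotor, the softer the vibration the closer to the rotor, while zero-point energy and enthalpy stay harmonic. Free energy (low modes treated after Grimme, at 298 K and 1 atm) in place of electronic energy raises the barrier counted from the isolated molecules by 12.3 kcal/mol. The step then carries a 26.2 kcal/mol barrier, in free energy, above the separated molecules.

From where is the barrier counted: from the separated molecules, or from the two partners held together at the minimum on the reactant side? The second count gives a 24.1 kcal/mol barrier, in electronic energy, above the complex of both partners. The electronic barrier is 10.2 kcal/mol higher from the complex of both partners than from the isolated molecules. In free energy, the same count gives a 25.2 kcal/mol barrier, in free energy, above the complex of the two partners. The potential was fitted to ωB97M-V in def2-TZVPD.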